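The starting structure `N/[CH:9]=[N:6]/[O:8][CH:4]=[O:1]` carries an amino group on C9, and C9 is double-bonded to N6. N6 is bonded to an oxygen, and that oxygen bears the formyl group, with carbon C4 and hydrogen H4. Two oxygens therefore sit on C4: O8 links C4 to N6, and O1 is the carbonyl oxygen.

Three paths leave this one structure. On each of them C4-N6 forms and C9-N6 drops to a single bond, and they part over what else changes. On path 2, `N/[CH:9]=[N:6]/[O:8][CH:4]=O>>N[CH:9]1[N:6]([CH:4]=O)[O:8]1`, C9-O8 forms and C4-O8 breaks: the formyl group moves from O8 to N6, and O8 closes onto C9. Its product `N[CH:9]1[O:8][N:6]1[CH:4]=O` has a three-membered ring of C9, N6 and O8, with the formyl group on N6. On path 3, `N/[CH:9]=[N:6]/O[CH:4]=[O:1]>>N[C@@H:9]1[O:1][C@H:4]2O[N:6]21`, C9-O1 forms and no bond breaks as drawn, while C4-O1 drops to a single bond. Its product `N[C@@H:9]1[O:1][C@H:4]2O[N:6]21` has a four-membered ring of C9, O1, C4 and N6, fused to a three-membered ring of C4, N6 and the oxygen between them. On path 1, `N/[CH:9]=[N:6]/O[CH:4]=O>>N[CH2:9][N:6]1O[C:4]1=O`, C4-H4 breaks and C9-H4 forms: the formyl hydrogen passes from C4 to C9. Its product `N[CH2:9][N:6]1O[C:4]1=O` has a three-membered ring of N6, C4 and an oxygen, and C4 keeps its carbonyl oxygen. In each case the reacting atoms form a ring of four atoms at the transition state.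

The forecaster reasoned that path 2 would have the lowest barrier. It reasoned that the carbonyl would stay intact and that the nitrogen lone pair could assist the compact shift of the formyl group. The forecaster thought that path 3 would lie in the middle. It argued that closing a fused bicyclic product and losing both pi bonds in one step would cost a great deal. The forecaster judged that path 1 would have the highest barrier. It reasoned that the hydride shift would have poor geometry and that a carbonyl carbon inside a three-membered ring would be unfavourable.

What follows is electronic energy at ωB97M-V/def2-TZVP on geometries from B3LYP-D3(BJ)/def2-SVP in the gas phase wherever nothing else is named, with each barrier counted from the minimum at the reactant end of the path. The blind forecast that the barriers would rise in the order path 2, path 3 and path 1 does not hold: in rising order of the barrier in electronic energy above the minimum at the reactant end of the path at ωB97M-V/def2-TZVP//B3LYP-D3(BJ)/def2-SVP in the gas phase: path 3, 54.8 kcal/mol; path 2, 58.3 kcal/mol; path 1, 81.8 kcal/mol.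

For the transition states themselves, bond orders are Wiberg bond orders in the IAO basis, at B3LYP-D3(BJ)/def2-SVP. In the shift of the formyl group, C4-N6 has made 66% of its change in bond order at the transition state of path 2, and C4-O8 has made 48% of its change in bond order. At C9, C9-O8 has made 30% of its change in bond order. C4-N6 is further along than C4-O8 at the transition state of path 2, and C4-O8 is further along than C9-O8 at the transition state of path 2. The three forming and breaking bonds have made 48% of their change in bond order on average at the transition state of path 2.

The fused closure has two forming bonds to follow. C4-N6 has made 78% of its change in bond order at the transition state of path 3, and C9-O1 has made 38% of its change in bond order. At the transition state of path 3, C9-O1 is less advanced than C4-N6, and the two forming bonds have made 58% of their change in bond order on average at the transition state of path 3.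

The transfer of H4 brings a bond to hydrogen into the count. C4-N6 has made 68% of its change in bond order at the transition state of path 1, C4-H4 has made 48% of its change in bond order, and C9-H4 has made 38% of its change in bond order. At the transition state of path 1, C4-N6 is further along than C9-H4, and C4-N6 is further along than C4-H4 at the transition state of path 1. The three forming and breaking bonds have made 51% of their change in bond order on average at the transition state of path 1.

Setting the two ring closures with oxygen on C9 side by side, the barrier in electronic energy above the minimum at the reactant end of the path at ωB97M-V/def2-TZVP//B3LYP-D3(BJ)/def2-SVP in the gas phase of path 3 lies 3.5 kcal/mol below that of path 2, and path 3 is favoured over path 2, of the paths computed. The hydrogen transfer enters the same comparison: the barrier in electronic energy above the minimum at the reactant end of the path at ωB97M-V/def2-TZVP//B3LYP-D3(BJ)/def2-SVP in the gas phase of path 3 lies 27.0 kcal/mol below that of path 1.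

Two questions about the saddle points remain. On their place along the reaction coordinate, the transition state is central in all three paths. On the balance among the changing bonds, in rising order of the synchronicity at the transition state: path 3, 0.66; path 2, 0.81, and path 1, 0.84, about the same.

Turning from the saddle points to the three products, in rising order of the reaction energy in electronic energy between the minima at the two ends of the path at ωB97M-V/def2-TZVP//B3LYP-D3(BJ)/def2-SVP in the gas phase: path 2, 23.2 kcal/mol; path 1, 24.5 kcal/mol; path 3, 40.4 kcal/mol.

The same saddle points also carry energies from the geometry optimisations. For the fused closure the calculation has a 60.5 kcal/mol barrier in electronic energy above the minimum at the reactant end of the path at B3LYP-D3(BJ)/def2-SVP in the gas phase on path 3. Beside it stands a 61.6 kcal/mol barrier in electronic energy above the minimum at the reactant end of the path at B3LYP-D3(BJ)/def2-SVP in the gas phase on path 2, and the hydrogen transfer comes to an 83.2 kcal/mol barrier in electronic energy above the minimum at the reactant end of the path at B3LYP-D3(BJ)/def2-SVP in the gas phase on path 1.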